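We start with what is drawn on the board. In `C[N-:8][N+:1]#[C:3]C(F)(F)F` a methyl group sits on N8, a trifluoromethyl group sits on C3, and N1 stands between them. In `[CH:7]#[C:4]C1CC1` a cyclopropyl group sits on C4, and C7 carries a hydrogen. Two bonds form, C3-C7 and N8-C4, and they close a ring of five atoms.

From these structures the forecaster expected a small orbital gap between the two reactants. It reasoned that the trifluoromethyl group would lower the empty orbital of the first reactant. The forecaster expected a barrier somewhat below that of an unactivated pair. For the overall change, it reasoned that two pi bonds would give way to two sigma bonds. It expected the product ring to bring a further stabilisation of its own.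

Before we write an energy, we fix our terms: unless something else is named, an energy here is an electronic energy at ωB97M-V/def2-TZVP on geometries from B3LYP-D3(BJ)/def2-SVP in the gas phase, and a barrier is counted from the separated molecules. The calculation finds a barrier of 8.2 kcal/mol in electronic energy above the separated molecules at ωB97M-V/def2-TZVP//B3LYP-D3(BJ)/def2-SVP in the gas phase. The blind forecast of 10.0 kcal/mol for the barrier in electronic energy above the separated molecules at ωB97M-V/def2-TZVP//B3LYP-D3(BJ)/def2-SVP in the gas phase came out 1.8 kcal/mol too high, which counts as a hit. For the overall change, we write down a -118.8 kcal/mol reaction energy in electronic energy between the separate, relaxed molecules of the two sides at ωB97M-V/def2-TZVP//B3LYP-D3(BJ)/def2-SVP in the gas phase. The blind forecast of -78.0 kcal/mol for the reaction energy in electronic energy between the separate, relaxed molecules of the two sides at ωB97M-V/def2-TZVP//B3LYP-D3(BJ)/def2-SVP in the gas phase came out 40.8 kcal/mol too high.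

Now we stay on the same saddle point and change the kind of energy. With zero-point energy included, we have a barrier of 8.5 kcal/mol in electronic energy with zero-point energy above the separated molecules at ωB97M-V/def2-TZVP//B3LYP-D3(BJ)/def2-SVP in the gas phase. The enthalpy of activation is the difference in heat content between the saddle point and the separated molecules, with the thermal motion of each counted at constant pressure. For this step, we write a barrier of 8.4 kcal/mol in enthalpy above the separated molecules at ωB97M-V/def2-TZVP//B3LYP-D3(BJ)/def2-SVP in the gas phase. Next on the board comes a barrier of 21.0 kcal/mol in free energy (harmonic, 1 atm) above the separated molecules at ωB97M-V/def2-TZVP//B3LYP-D3(BJ)/def2-SVP in the gas phase. Treating the low modes separately gives a barrier of 21.7 kcal/mol in free energy (low modes after Grimme, 1 atm) above the separated molecules at ωB97M-V/def2-TZVP//B3LYP-D3(BJ)/def2-SVP in the gas phase. With the standard state changed, we have a barrier of 19.1 kcal/mol in free energy (harmonic, 1 M) above the separated molecules at ωB97M-V/def2-TZVP//B3LYP-D3(BJ)/def2-SVP in the gas phase, and beside it a barrier of 19.8 kcal/mol in free energy (low modes after Grimme, 1 M) above the separated molecules at ωB97M-V/def2-TZVP//B3LYP-D3(BJ)/def2-SVP in the gas phase.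

We now keep the geometries and change the method. The barrier in electronic energy above the separated molecules in the gas phase, always with the saddle point and the minima on both sides as optimised at B3LYP-D3(BJ)/def2-SVP, comes to 3.4 kcal/mol at B3LYP-D3(BJ)/def2-SVP, 8.1 kcal/mol at B3LYP/6-31G(d), 6.3 kcal/mol at M06-2X/6-31G(d), 9.6 kcal/mol at ωB97X-D/def2-TZVP and 8.2 kcal/mol at ωB97M-V/def2-TZVP. We can also set each method against the one that supplied the geometries. Going from B3LYP-D3(BJ)/def2-SVP to B3LYP/6-31G(d)//B3LYP-D3(BJ)/def2-SVP, in electronic energy in the gas phase, raises the barrier, counted from the separated molecules, by 4.7 kcal/mol. The second comparison reads in the same way: going from B3LYP-D3(BJ)/def2-SVP to M06-2X/6-31G(d)//B3LYP-D3(BJ)/def2-SVP, in electronic energy in the gas phase, raises the barrier, counted from the separated molecules, by 2.9 kcal/mol. To close the board, going from B3LYP-D3(BJ)/def2-SVP to ωB97X-D/def2-TZVP//B3LYP-D3(BJ)/def2-SVP, in electronic energy in the gas phase, raises the barrier, counted from the separated molecules, by 6.1 kcal/mol.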